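`CO[C:8]([CH:4]=[CH2:5])=[CH2:7].O=C/[CH:1]=[CH:2]/Cl`

Both reactions share the partner `O=C/[CH:1]=[CH:2]/Cl`, where C1 carries the aldehyde group and C2 carries the chlorine. Both also share a diene skeleton, the chain C7, C8, C4, C5. Two new bonds form, C5-C2 and C7-C1. At the transition state of each reaction the reacting atoms form a ring of six atoms, exo, with the aldehyde carbonyl group s-cis to the C1-C2 double bond.

One group differs. It stands on C8: methoxy in `[CH2:5]=[CH:4][C:8](=[CH2:7])OC`, ethyl in `[CH2:5]=[CH:4][C:8](=[CH2:7])CC`. C8 forms neither new bond, yet it is a reacting atom: C8-C7 drops to a single bond, as do C4-C5 and C1-C2, and C4-C8 rises to a double bond. C8 is also the direct neighbour of C7, one end of the new bond C7-C1.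

What does this one exchange do to the barrier? Does it reach the nearby bond C7-C1, the distant bond C5-C2, or both? What becomes of the charge on C7?

The barrier comes next, and barriers are counted from the separated molecules; unless something else is named they are given in electronic energy, in the gas phase, at ωB97M-V/def2-TZVP//B3LYP-D3(BJ)/def2-SVP. From the ethyl member to the methoxy member the barrier in electronic energy above the separated molecules at ωB97M-V/def2-TZVP//B3LYP-D3(BJ)/def2-SVP in the gas phase goes up by 2.9 kcal/mol, from 18.2 kcal/mol to 21.1 kcal/mol.

For the transition states, the charges are IAO charges and the bond orders are of Wiberg's kind, in the IAO basis, at B3LYP-D3(BJ)/def2-SVP. The group stands beside C7. The bond to ask about next is C7-C1, and then C5-C2. The methoxy structure has C5-C2 at 2.04 Å and C7-C1 at 2.47 Å at the transition state of the methoxy member, and the ethyl structure has C5-C2 at 2.09 Å and C7-C1 at 2.49 Å at the transition state of the ethyl member. The two members are about the same in the C7-C1 distance, the charge on C5, the charge on C2 and the charge on C1, all at the transition state. For the remote bond, C5-C2 at the transition state of the methoxy member, 2.04 Å, is shorter than that bond at the transition state of the ethyl member, 2.09 Å.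

Which new bond has come further in each member? At the transition state of the methoxy member, C7-C1 is less advanced than C5-C2. Turning to the other member, at the transition state of the ethyl member, C7-C1 is less advanced than C5-C2.

Where on the path does the saddle point lie? The transition state is early in both members.

Where does the step end? The reaction energy in electronic energy between the separate, relaxed molecules of the two sides at ωB97M-V/def2-TZVP//B3LYP-D3(BJ)/def2-SVP in the gas phase for the ethyl member, -48.2 kcal/mol, and that for the methoxy member, -47.7 kcal/mol, are about the same.

That leaves C7, the atom beside the varied group. The charge on C7 at the transition state of the ethyl member, -0.26 e, is more positive than that at the transition state of the methoxy member, -0.33 e.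

Does the charge on C7 at the transition state go along with the barrier here?

In this pair the lower barrier in electronic energy above the separated molecules at ωB97M-V/def2-TZVP//B3LYP-D3(BJ)/def2-SVP in the gas phase goes with the less negative charge on C7 at the transition state.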